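I begin at the reactant end of the path, with the bonds as drawn. The step is `COC(OC)/[CH:9]=[CH:3]/[C:1](C)=[N+:2]=[N-:8]>>COC(OC)[C@@H:9]1[CH:3]=[C:1](C)[N:2]=[N:8]1`.

I read the left side atom by atom. C9 carries a hydrogen and a carbon with two methoxy groups. C9 is double-bonded to C3. C3 is singly bonded to C1. C1 carries a methyl group and is double-bonded to N2. N2 is double-bonded to N8. N2 has the formal plus charge and N8 the formal minus charge. The chain has C9 at one end and N8 at the other.

Now the right side. The new bond is C9-N8, and it closes the chain into a ring. The product as drawn holds a five-membered ring. The formal charges are gone. C9 now carries a hydrogen, the carbon with two methoxy groups, C3 and N8. C3 is double-bonded to C1. C1 keeps its methyl group and is singly bonded to N2. N2 is double-bonded to N8.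

I list the changes. One bond forms, and none breaks. C3-C1 rises to a double bond. C9-C3 drops to a single bond. C1-N2 drops to a single bond. N2-N8 is drawn double on both sides.

The step drawn here, read from left to right, is a 1,5-electrocyclisation of a vinyldiazo compound to a 3H-pyrazole.

I commit to this reading and turn to the path. The path runs in one stage. I need my terms fixed for what comes next: bond orders are Wiberg bond orders in the IAO basis. The level is B3LYP-D3(BJ)/def2-SVP in the gas phase, the energies are given in electronic energy and a barrier is counted from the minimum at the reactant end of the path, unless something else is named.

I look at C9-N8. Once 2% of the stretch of the path in which the bonds change lies behind, the electronic energy at B3LYP-D3(BJ)/def2-SVP in the gas phase has come to 16.0 kcal/mol above the minimum at the reactant end of the path; C9-N8 measures 2.61 Å (bond order 0.13).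

Where does the transition state lie? The transition state comes at 38% of the stretch of the path in which the bonds change.

How far has the forming bond come there? Early or late is judged here by the bond order: the forming bond has come 38% of its way at the transition state (early under 40%, late over 60%), which makes it early; the place on the way, in per cent of the stretch, is a second measure.

How high is that saddle point? The climb comes out as a barrier that comes to 23.5 kcal/mol in electronic energy above the minimum at the reactant end of the path at B3LYP-D3(BJ)/def2-SVP in the gas phase. Right beside it I set a barrier that comes to 23.9 kcal/mol in electronic energy above the minimum at the reactant end of the path at ωB97M-V/def2-TZVP//B3LYP-D3(BJ)/def2-SVP in the gas phase.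

Where does C9-N8 reach the midpoint of its change? C9-N8 has made half of its change by 47% of the stretch of the path in which the bonds change.

I take C9-N8 once more. Once 100% of the stretch of the path in which the bonds change lies behind, the electronic energy at B3LYP-D3(BJ)/def2-SVP in the gas phase has come to 5.4 kcal/mol above the minimum at the reactant end of the path; C9-N8 measures 1.56 Å (bond order 0.95). The point at 100% of that stretch is not the path's end: its energy stands 12.6 kcal/mol above the minimum at the product end of the path. The calculation gives a reaction energy that comes to -7.2 kcal/mol in electronic energy between the minima at the two ends of the path at B3LYP-D3(BJ)/def2-SVP in the gas phase. With the geometries unchanged, a better level, ωB97M-V/def2-TZVP, gives this step a reaction energy of -14.6 kcal/mol.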